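Looking at `c1coc([C:6](/[CH:4]=[CH:7]/CCC[CH:3]=[CH2:8])=[CH2:1])c1>>c1coc([C:6]2=[CH:4][C@@H:7]3CCC[C@@H:3]3[CH2:8][CH2:1]2)c1`, what has to happen, how high is the barrier, and how far does that barrier differ from one setting of the calculation to another?

Two bonds have to be made, and the drawing says which: C7-C3 forms, and C1-C8 forms. No bond has to be broken outright. Four bonds already present change their order as drawn: C7-C4 drops to a single bond, C6-C1 drops to a single bond, C3-C8 drops to a single bond, and C4-C6 rises to a double bond.

Now read the reactant along its chain. The furan ring carries C6 at its carbon next to the oxygen. C6 holds a double bond to the methylene end C1 and a single bond to C4, and C4 holds a double bond to C7. So C1, C6, C4 and C7 make a run of four carbons with two double bonds, and the single bond in the middle of that run is C4-C6. C7 carries a chain of three methylene groups, and that chain ends at C3, which holds a double bond to the methylene end C8. All six of these carbons belong to one molecule, so each new bond closes a ring.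

Walk around the atoms: C6, C4, C7, C3, C8, C1 and back to C6. In the product these six atoms make a six-membered ring, with its one double bond between C4 and C6 and the furan ring still on C6. C7, the three methylene carbons and C3 make a five-membered ring, and the two rings share the bond between C7 and C3. Outside the furan ring, the reactant is drawn with three double bonds and the product with one, and two new carbon-carbon single bonds appear in their place.

So much for the drawing; the height of the barrier is the next question.

Energies are electronic, at B3LYP-D3(BJ)/def2-SVP; the barrier is counted from the minimum at the reactant end of the path; each number in a solvent rests on single points at the gas-phase geometries and is set against the gas phase; 0.5 kcal/mol or less counts as about the same. The calculation arrives at a barrier of 18.3 kcal/mol in the gas phase for this step. With the conductor-like model, acetonitrile raises the barrier by 0.3 kcal/mol; toluene raises it by 0.2 kcal/mol: both count as about the same as in the gas phase. With SMD, acetonitrile raises the barrier by 0.3 kcal/mol; toluene raises it by 0.1 kcal/mol: both count as about the same as in the gas phase. Which of the two continuum models is used, the conductor-like one or SMD, moves the barrier by no more than 0.5 kcal/mol for either solvent. By charge is meant the IAO charge. The labelled atoms are C1, C6, C4 and C7 of the run of four carbons and C3 and C8 of the double bond at the chain's end; C7-C3 forms and C1-C8 forms at them, C4-C6 rises to a double bond, and C7-C4, C6-C1 and C3-C8 each drop to a single bond. Signs aside, the labelled atoms bear about as much charge at the transition state as at the reactant end of the path. Of every 100 steps computed alike whose labelled atoms bear about as much charge, signs aside, at the transition state, acetonitrile in the conductor-like model lowers the barrier in 46, leaves it about the same in 36 and raises it in 18: this step is one of the 36 with about the same barrier; in SMD acetonitrile leaves this step's barrier about the same.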